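At the reactant end of the path every bond still stands as drawn on the left of the reaction `[N-:3]=[N+:8]=[O:9].COC[C:4](C)=[CH2:1]>>COC[C@:4]1(C)[N:3]=[N:8][O:9][CH2:1]1`. The step drawn here, read from left to right, is a 1,3-dipolar cycloaddition of nitrous oxide to an alkene. The dipole is a chain of three atoms: N3 at one terminus bears the formal negative charge, N8 in the middle bears the formal positive charge, and O9 stands at the other terminus. O9-N8 and N3-N8 are both drawn as double bonds. The alkene has its double bond between C1 and C4. C1 is a methylene end, and C4 carries a methyl group and a methoxymethyl group. Two new bonds are needed, and the drawing assigns their partners: O9-C1 forms at the methylene end, and N3-C4 forms at the substituted carbon. The product holds a ring of five atoms, C4, N3, N8, O9 and C1. C1-C4 drops to a single bond and O9-N8 drops to a single bond, while N3-N8 is drawn double on both sides. The methyl and methoxymethyl groups on C4 take part in no bond change as drawn.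

For the energies that follow, unless something else is named, barriers are counted from the complex of the two partners and given in electronic energy, in the gas phase, at B3LYP-D3(BJ)/def2-SVP. For the bonds, bond orders are Wiberg bond orders in the IAO basis and charges are IAO charges. In the calculation, the two contacts to watch are O9-C1 and N3-C4: once 22% of the stretch of the path in which the bonds change lies behind, the electronic energy at B3LYP-D3(BJ)/def2-SVP in the gas phase has come to 23.2 kcal/mol above the complex of the two partners; O9-C1 measures 2.28 Å (bond order 0.14), N3-C4 measures 2.25 Å (0.17).

Where does the transition state lie? The transition state lies at 46% of the stretch of the path in which the bonds change. How far have the two forming bonds come at that point? The two forming bonds have made 41% of their change in bond order at the transition state, on average: by that measure (under 40% early, over 60% late) it is central; where it lies on the way, in per cent of the stretch, is another measure. The reacting atoms N3, N8, O9, C1 and C4 form a ring of five atoms in the transition state. How high is the transition state? It carries a 27.9 kcal/mol barrier above the complex of the two partners, in electronic energy at B3LYP-D3(BJ)/def2-SVP in the gas phase. Beside that figure stands a 32.1 kcal/mol barrier above the complex of the two partners, in electronic energy at ωB97M-V/def2-TZVP//B3LYP-D3(BJ)/def2-SVP in the gas phase. Along the path the bonds change in one stage.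

On the descent, O9-C1 and N3-C4 are again the bonds to read: once 75% of the stretch of the path in which the bonds change lies behind, the electronic energy at B3LYP-D3(BJ)/def2-SVP in the gas phase has come to 18.2 kcal/mol above the complex of the two partners; O9-C1 measures 1.79 Å (bond order 0.68), N3-C4 measures 1.75 Å (0.74). From the point at 75% of that stretch the energy has 21.0 kcal/mol yet to fall to the minimum at the product end of the path. The calculation gives a reaction energy of -2.8 kcal/mol between the minima at the two ends of the path, in electronic energy at B3LYP-D3(BJ)/def2-SVP in the gas phase.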